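Start with what is drawn. The first partner, `[CH2:2]=[C:9](C)[NH2:1]`, carries an amino group and a methyl group on C9, and C9 is double-bonded to the terminal methylene carbon C2. The nitrogen N1 holds the hydrogen H1. The second partner, `N[CH:6]=[O:3]`, has a carbon C6 that bears an amino group, the hydrogen H6 and the doubly bonded oxygen O3. With labels, the whole change is `C[C:9](=[CH2:2])[NH2:1].N[CH:6]=[O:3]>>[NH2+]=[C-:6][OH:3].C[C:9]([CH3:2])=[NH:1]`.

Two hydrogens change places. N1-H1 breaks and O3-H1 forms, which moves H1 from nitrogen to oxygen. C6-H6 breaks and C2-H6 forms, which moves H6 from one carbon to the other. In the drawn products C9-C2 and C6-O3 drop to single bonds, and C9-N1 and the bond from C6 to its nitrogen rise to double bonds. The reacting atoms N1, H1, O3, C6, H6, C2 and C9 close a ring of seven at the transition state.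

What would one expect from the structures alone? The forecaster reasoned, mistakenly, that H6 could leave C6 only as a hydride (in the drawn change H6 leaves formally as a proton, and C6 keeps the electron pair). It thought that pushing a hydride onto C2 would be unfavourable while that carbon still belongs to the unchanged first partner. The forecaster argued, again mistakenly, that moving H1 to O3 as a proton would make C2 ready to accept the hydride, and that C6 would then be a readier hydride donor (that move in fact readies C2 to accept a proton and C6 to give one up). From this the forecaster expected N1-H1 to change before O3-H1, and it expected the carbon-to-carbon transfer to come afterwards. The forecaster pictured a single transition state, and it guessed that the path would run in two stages. The forecaster judged the divalent-carbon product to be costly to make, so it expected a late transition state. It expected the barrier to sit above that cost, with the supposed hydride shift and the seven-membered array adding to it.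

Now to the calculated path, with two conventions fixed beforehand. On the energies, unless something else is named, an energy here is an electronic energy at B3LYP-D3(BJ)/def2-SVP in the gas phase, and a barrier is counted from the complex of the two partners. On the bonds, by bond order is meant the Wiberg bond order in the IAO basis, by charge the IAO charge.

The place to look at the outset is the nitrogen-to-oxygen side of the ring, with the two bonds to H6 for comparison. The calculation finds that 25% into the stretch of the path in which the bonds change, the electronic energy at B3LYP-D3(BJ)/def2-SVP in the gas phase stands at 26.8 kcal/mol above the complex of the two partners; C2-H6 is 1.90 Å long (bond order 0.05), O3-H1 is 1.49 Å long (0.18), C6-H6 is 1.11 Å long (0.85), N1-H1 is 1.12 Å long (0.71).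

Next, keep an eye on H6 and on where it stands between its two carbons at the top of the profile. There the calculation finds that 67% into that stretch the energy stands at 55.2 kcal/mol; C2-H6 is 1.49 Å long (bond order 0.37), O3-H1 is 1.04 Å long (0.62), C6-H6 is 1.42 Å long (0.51), N1-H1 is 1.62 Å long (0.22).

How are the two transfers ordered? According to the calculation, along the path N1-H1 changes before C6-H6, and along the path C2-H6 lags behind O3-H1. On the two bonds to H1, the blind forecast that N1-H1 would change before O3-H1 along the path does not hold: along the path N1-H1 and O3-H1 change together. On the shape of the path, the forecast that the path would run in two stages does not hold: the path has a single stage.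

Where does the top lie? On that question, the forecast that the transition state would be late holds: judged by how far the bond changes have come, the transition state is late.

How high is it? The calculation gives a 55.2 kcal/mol barrier in electronic energy above the complex of the two partners at B3LYP-D3(BJ)/def2-SVP in the gas phase. On the same geometries it also gives a 58.3 kcal/mol barrier in electronic energy above the complex of the two partners at ωB97M-V/def2-TZVP//B3LYP-D3(BJ)/def2-SVP in the gas phase. As for the height, the blind forecast of 48.0 kcal/mol for the barrier in electronic energy above the complex of the two partners at B3LYP-D3(BJ)/def2-SVP in the gas phase came out 7.2 kcal/mol too low.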